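`C[C:7](C[C:8](O)([OH:3])[CH2:5]O)=[O:9]`

Which atoms take part at the saddle point? The reacting atoms there form a ring of six: C7, O9, H3, O3, C8 and C5. Read the step from the drawn structures, `C[C:7](C[C:8](O)([OH:3])[CH2:5]O)=[O:9]>>C[C:7](C[C:8](O)=[O:3])([OH:9])[CH2:5]O`. In the reactant `C[C:7](=[O:9])C[C:8](O)([OH:3])[CH2:5]O` the carbon C8 carries two hydroxyl groups and the hydroxymethyl carbon C5, and a methylene group links C8 to the ketone carbon C7.

What has to change to reach `C[C:7]([OH:9])([CH2:5]O)C[C:8](=[O:3])O`? C8-C5 breaks and C5-C7 forms, so the hydroxymethyl group passes from one carbon to the other. O3-H3 breaks and O9-H3 forms, so the proton passes from the hydroxyl oxygen to the ketone oxygen. C8-O3 rises to a double bond and C7-O9 drops to a single bond. A ketone with a geminal diol becomes a carboxylic acid with a tertiary alcohol.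

How high is the saddle point, and how far does the answer depend on the level that is asked? A convention is needed before any energy is quoted: unless something else is named, an energy here is an electronic energy at B3LYP-D3(BJ)/def2-SVP in the gas phase, and a barrier is counted from the minimum at the reactant end of the path. That is also the level at which the saddle point and the two minima beside it were optimised; every other level is a single point on those structures.

What does the geometry's own level say? The climb comes out as a 58.2 kcal/mol barrier in electronic energy above the minimum at the reactant end of the path at B3LYP-D3(BJ)/def2-SVP in the gas phase, and the step ends with a -11.1 kcal/mol reaction energy in electronic energy between the minima at the two ends of the path at B3LYP-D3(BJ)/def2-SVP in the gas phase.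

What is left when the dispersion term is taken away? The calculation then finds a 60.1 kcal/mol barrier in electronic energy above the minimum at the reactant end of the path at B3LYP/def2-SVP//B3LYP-D3(BJ)/def2-SVP in the gas phase. As for the term itself, at B3LYP-D3(BJ)/def2-SVP, in electronic energy, the D3(BJ) dispersion term lowers the barrier, counted from the minimum at the reactant end of the path, by 1.9 kcal/mol.

What does the next level in the list return? There the step has a 65.1 kcal/mol barrier in electronic energy above the minimum at the reactant end of the path at M06-2X/def2-TZVP//B3LYP-D3(BJ)/def2-SVP in the gas phase. In the comparison, set against B3LYP-D3(BJ)/def2-SVP, M06-2X/def2-TZVP//B3LYP-D3(BJ)/def2-SVP raises the barrier, counted from the minimum at the reactant end of the path, by 6.9 kcal/mol, both in electronic energy in the gas phase. For the two ends of the path this level yields a -11.4 kcal/mol reaction energy in electronic energy between the minima at the two ends of the path at M06-2X/def2-TZVP//B3LYP-D3(BJ)/def2-SVP in the gas phase.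

And the remaining level? Its single points give a 65.4 kcal/mol barrier in electronic energy above the minimum at the reactant end of the path at ωB97M-V/def2-TZVP//B3LYP-D3(BJ)/def2-SVP in the gas phase and a -11.1 kcal/mol reaction energy in electronic energy between the minima at the two ends of the path at ωB97M-V/def2-TZVP//B3LYP-D3(BJ)/def2-SVP in the gas phase. For the shift, set against B3LYP-D3(BJ)/def2-SVP, ωB97M-V/def2-TZVP//B3LYP-D3(BJ)/def2-SVP raises the barrier, counted from the minimum at the reactant end of the path, by 7.2 kcal/mol, both in electronic energy in the gas phase.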